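Bonds to make and break in `CC(=O)/[CH:8]=[N+:1](\C)[CH2-:9].NC(=O)[CH:7]=[CH2:3]>>CC(=O)[C@H:8]1[N:1](C)[CH2:9][C@H:7](C(N)=O)[CH2:3]1`: C8-C3 forms, C9-C7 forms, and C3-C7 drops to a single bond. No bond breaks outright in this drawing.

As drawn, from left to right, this step is a 1,3-dipolar cycloaddition of an azomethine ylide to an alkene.

Left partner: `[CH2-:9]/[N+:1](C)=[CH:8]/C(C)=O`. Reading it from the acetyl end, an acetyl group sits on C8, and C8 also carries one hydrogen and is drawn doubly bonded to N1. N1 carries a methyl group and the formal plus charge. C9 hangs off N1 as a methylene end with the formal minus charge. So the three-atom unit runs C8, N1, C9, with N1 in the middle and the two carbon ends as the atoms that take up new bonds. Those two ends are unlike: C8 has the acetyl group, C9 has two hydrogens and nothing else.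

Right partner: `[CH2:3]=[CH:7]C(N)=O`, acrylamide. C3 is the terminal methylene of the alkene, with two hydrogens and no other group. C7 carries one hydrogen and the primary amide group, whose carbonyl carbon is attached directly to C7.

Now the pairing, which is worth getting straight. C8 joins C3, and C9 joins C7. The acetyl-bearing carbon therefore bonds to the bare end of the alkene, and the methylene end of the ylide bonds to the amide-bearing carbon. The two carbons with groups on them do not bond to each other.

Product: `CC(=O)[C@@H:8]1[CH2:3][C@@H:7](C(N)=O)[CH2:9][N:1]1C`, which holds a five-membered ring with one nitrogen in it. Going round the ring by labels: C8, N1, C9, C7, C3, and back to C8. The acetyl group stays on C8, the methyl group on N1, the amide group on C7. C9 and C3 are now ring methylene groups, and C3 stands between the two carbons that bear groups. N1 has lost its formal charge, as has C9, and N1 is a neutral amine nitrogen with three single bonds. C8 and C7 each keep one hydrogen, and the product is drawn with a defined configuration at both. Every heavy atom of both partners ends up in the product.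

The transition state on this path has the exo shape.

How far a bond has come means the share that it has made of its change in Wiberg bond order between the path's two ends; energies are electronic, at B3LYP-D3(BJ)/def2-SVP, in the gas phase, counted from the complex of the two partners.

The barrier comes to 2.8 kcal/mol, the reaction energy to -38.9 kcal/mol.

The saddle point has C8-C3 at 2.27 Å (bond order 0.33) and C9-C7 at 2.46 Å (bond order 0.24).

26%: so far, on the mean, the two forming bonds have come at the saddle point; over 258 steps of the class, computed alike, the median is 27%, and the middle eight tenths run from 20% to 30%: this step lies inside that span.

Halved at the median of their reaction energies, -43.0 kcal/mol, these steps show a median of 26% at the saddle points of the more downhill half and of 27% in the other half: within a point of each other: in this class the two halves do not part; this step is of the less downhill half.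

Three classes computed alike, in the order of their median reaction energies, each with that median and with the median of how far the bonds have come at its saddle points: this step's own class, 258 steps: -43.0 kcal/mol, 27%; 68 steps of the kind a [2+2] cycloaddition of two ketenes to a cyclobutane-1,3-dione: -27.8 kcal/mol, 39%; 73 steps of the kind a 1,5-shift of an acyl group between the two oxygens of an enol ester of a 1,3-dicarbonyl compound: +0.3 kcal/mol, 50%.

Within 7 points of the median of this step's class: there lie eight of ten or more of its steps, and so much a next step of the class has to allow for. This step's reaction energy is better taken from ωB97M-V/def2-TZVP, which on the same geometries gives -48.7 kcal/mol. At ωB97M-V/def2-TZVP the median reaction energy for this step's class would be about -52 kcal/mol in place of -43.0 kcal/mol.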